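`C[C@@H:5](c1ncco1)[C:8](=O)[CH:1]=[N+:7]=[N-:9]`

A methyl group, one hydrogen and an oxazole ring sit on C5, next to the carbonyl carbon C8, and a diazo group sits on C1, at the other side of that carbonyl, in the reaction `C[C@@H:5](c1ncco1)[C:8](=O)[CH:1]=[N+:7]=[N-:9]>>C[C@@H:5](c1ncco1)[CH:1]=[C:8]=O.[N:7]#[N:9]`. As drawn, from left to right, this step is a Wolff rearrangement.

The reactant is a diazo ketone. Its chain runs from C5 through C8, which bears the carbonyl oxygen, to C1, which bears one hydrogen and the diazo group. That group consists of N7 and N9: N7 carries a formal positive charge and is double-bonded to both C1 and N9, and N9 carries a formal negative charge. The oxazole ring is five-membered, holds one oxygen and one nitrogen, and is joined to C5 through the ring carbon that lies between these two. No bond of this ring stands among those that change, and the methyl group and the hydrogen stay on C5 as drawn.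

Between the two sides of the reaction, one bond forms and two break. C5-C8 breaks and C5-C1 forms, so C5 changes its carbon partner and takes its three substituents with it. C1-N7 breaks in the same step, and N7 and N9 leave as a separate molecule of dinitrogen, drawn with a triple bond between them. C8-C1 rises to a double bond, and the organic product is a ketene: C8 bears that double bond and a double bond to its oxygen, while C1 bears C5 and its hydrogen. Neither product carries a formal charge. C5 is a stereocentre on both sides, drawn with the same mark, with C1 written in the position that C8 has in the reactant.

In this class one molecule passes through the saddle point; level, geometries and harmonic frequencies: B3LYP-D3(BJ)/def2-SVP, gas phase; both barriers count from the reactant at its lowest located minimum. The energy that vibrations keep at absolute zero, the zero-point energy, differs between starting point and saddle point: that difference is added. 44.5 kcal/mol in electronic energy, 41.0 kcal/mol with zero-point energy: a correction of -3.5 kcal/mol. In the 104 reactions counted for this class the median correction is -3.6 kcal/mol, four in five from -3.9 kcal/mol to -3.3 kcal/mol. Taking 3.6 kcal/mol off the electronic barrier of each of these reactions gave the one with zero-point energy to within 0.3 kcal/mol in at least four cases in five: the margin to keep. 44.5 kcal/mol less 3.6 kcal/mol leaves 40.9 kcal/mol; computed: 41.0 kcal/mol; the gap, 0.1 kcal/mol, lies inside the margin. On the same geometries the more reliable ωB97M-V/def2-TZVP gives this step an electronic barrier of 35.3 kcal/mol.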